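`C=CC[N+:8](=[CH2:9])[O-:1].CC(C)O[CH:4]=[CH2:2]`

Question: what does exchanging the propyl group on C4 of the alkene for an isopropoxy group do to the barrier and the transition state of this cycloaddition with an allyl nitrone?

Answer: the isopropoxy member is drawn as `C=CC[N+:8](=[CH2:9])[O-:1].CC(C)O[CH:4]=[CH2:2]>>C=CC[N:8]1[CH2:9][C@H:4](OC(C)C)[CH2:2][O:1]1`. The nitrone `C=CC[N+:8](=[CH2:9])[O-:1]` carries an allyl group on N8, and its C9 is a methylene carbon. Its partner `[CH2:2]=[CH:4]OC(C)C` has the isopropoxy group on C4, joined through oxygen, and C2 is a methylene end. The propyl member uses the same nitrone with `[CH2:2]=[CH:4]CCC`, where C4 bears a chain of three carbons. Two bonds form, C9-C4 and O1-C2, closing a ring of five atoms, and C9-N8 and C4-C2 each drop to a single bond. The change therefore sits directly on an atom that gains a bond. The atom joining the group to C4 is oxygen in one member and carbon in the other. Both members have an endo transition state.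

From the structures the forecaster reasoned that the two groups would differ mainly through that oxygen. It reasoned that the oxygen lone pair would stabilise positive character developing at C4. It expected a propyl group to give no such stabilisation. It also expected a smaller orbital energy gap for the isopropoxy member. The forecaster concluded that the isopropoxy member should have the lower barrier by a noticeable gap.

The level is ωB97M-V/def2-TZVP//B3LYP-D3(BJ)/def2-SVP in the gas phase, the energies are given in electronic energy and a barrier is counted from the separated molecules, unless something else is named. On the direction of the effect, the blind forecast that the isopropoxy member would have the lower barrier does not hold: the barrier in electronic energy above the separated molecules at ωB97M-V/def2-TZVP//B3LYP-D3(BJ)/def2-SVP in the gas phase for the isopropoxy member, 17.1 kcal/mol, is higher than that for the propyl member, 13.8 kcal/mol. In the calculation, the barrier in electronic energy above the separated molecules at ωB97M-V/def2-TZVP//B3LYP-D3(BJ)/def2-SVP in the gas phase of the isopropoxy member lies 3.3 kcal/mol above that of the propyl member. As for the size of that difference, the blind forecast of 3.0 kcal/mol for the gap by which the isopropoxy member would lie below the other, both barriers taken in electronic energy above the separated molecules at ωB97M-V/def2-TZVP//B3LYP-D3(BJ)/def2-SVP in the gas phase, came out 6.3 kcal/mol too large.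

Now the transition states. The group stands on C4. The bond to ask about next is C9-C4, and the optimised structures give it beside its partner bond. The isopropoxy member shows C9-C4 at 2.13 Å and O1-C2 at 2.11 Å at the transition state of the isopropoxy member. The propyl member shows C9-C4 at 2.14 Å and O1-C2 at 2.15 Å at the transition state of the propyl member. O1-C2 closes at the methylene end of the alkene. Side by side, O1-C2 at the transition state of the isopropoxy member, 2.11 Å, is shorter than that bond at the transition state of the propyl member, 2.15 Å.

By bond order is meant the Wiberg bond order in the IAO basis, at B3LYP-D3(BJ)/def2-SVP. The two members are about the same in the C9-C4 distance, the mean share of their change in bond order that the two forming bonds have made and the synchronicity, all at the transition state.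

The step ends in the ring, and the reaction energy in electronic energy between the separate, relaxed molecules of the two sides at ωB97M-V/def2-TZVP//B3LYP-D3(BJ)/def2-SVP in the gas phase for the isopropoxy member, -32.0 kcal/mol, is higher than that for the propyl member, -34.1 kcal/mol. A final comparison returns to the barriers: the barrier in electronic energy above the separated molecules at B3LYP-D3(BJ)/def2-SVP in the gas phase for the propyl member, 8.6 kcal/mol, is lower than that for the isopropoxy member, 11.4 kcal/mol.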